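How far along its path does the saddle point of this step lie, and where does that stand among steps of its own kind?

Let us begin with the ring of atoms in which the bonds change, and for that we need the reaction in front of us: `CC(C)/[CH:8]=[S+:4]/[O-:7].Fc1ccc([C:2]#[CH:5])cc1>>CC(C)[C@@H:8]1[S:4][O:7][CH:5]=[C:2]1c1ccc(F)cc1`. The step drawn here, read from left to right, is a 1,3-dipolar cycloaddition of a sulfine (a thiocarbonyl oxide) to an alkyne. At the saddle point the reacting atoms form a ring of five atoms: C8, S4, O7, C5 and C2. Let us walk round it patiently, one partner at a time.

Three of those atoms come from the sulfine, `CC(C)/C=[S+]/[O-]`. With its labels it reads `CC(C)/[CH:8]=[S+:4]/[O-:7]`. C8 is double-bonded to S4, S4 carries the formal positive charge, and O7, bonded to S4, carries the formal negative charge. The other two atoms come from the alkyne, `C#Cc1ccc(F)cc1`, which with its labels reads `Fc1ccc([C:2]#[CH:5])cc1`. There C2 and C5 are joined by a triple bond.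

Now read across the arrow to the product, `CC(C)[C@@H:8]1[S:4][O:7][CH:5]=[C:2]1c1ccc(F)cc1`. Two bonds form, and each joins one partner to the other. C8-C2 forms between the carbon of the sulfine and the inner carbon of the alkyne. O7-C5 forms between the oxygen of the sulfine and the terminal carbon of the alkyne. These two new bonds close the ring of the product, which is drawn with no formal charges. C8-S4 drops to a single bond. C2-C5 goes from the triple bond of the alkyne to the double bond of the product. S4 and O7 are joined by a single line on both sides of the arrow.

What do the reacting atoms carry besides? C8 bears one hydrogen and an isopropyl group, attached through its branching carbon. In the product C8 is a stereocentre, bonded to that hydrogen, the isopropyl group, S4 and C2. C2 bears a phenyl ring with a fluorine para to the alkyne, and it keeps that ring in the product. C5 bears one hydrogen, and it keeps that as well. S4 and O7 bear no further group.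

Energies are electronic, at B3LYP-D3(BJ)/def2-SVP in the gas phase, counted from the complex of the two partners; how far a bond has come means the share made of its change in Wiberg bond order between the path's two ends. 18.3 kcal/mol up to the saddle point, -57.5 kcal/mol from end to end of the path. At the saddle point C8-C2 measures 2.37 Å (bond order 0.28) and O7-C5 measures 1.96 Å (bond order 0.39). 31%: so far, on the mean, the two forming bonds have come at the saddle point; over 405 steps of the class, computed alike, the median is 30%, and the middle eight tenths run from 28% to 31%: this step lies at the upper edge of that span, within a point of its end. Halved at the median of their reaction energies, -57.5 kcal/mol, these steps show a median of 29% at the saddle points of the more downhill half and of 30% in the other half: within a point of each other: in this class the two halves do not part; this step is of the more downhill half. Beside two other classes computed alike, from the most downhill on, each with its median reaction energy and the median of how far the bonds have come at its saddle points: this step's own class, 405 steps: -57.5 kcal/mol, 30%; 174 steps of the kind a 6 pi electrocyclic ring closure: -22.7 kcal/mol, 40%; 54 steps of the kind an ester pyrolysis (syn elimination of an acid from a carboxylic or carbonic ester): +9.6 kcal/mol, 53%. On a next step of this step's class allow for 2 points to either side of the class's median: eight of ten or more of its steps lie within that. The def2-SVP basis is too small for the bonds of oxidised sulfur. On the same geometries the more reliable ωB97M-V/def2-TZVP gives this step a barrier of 27.0 kcal/mol and a reaction energy of -46.7 kcal/mol. At ωB97M-V/def2-TZVP the median reaction energy for this step's class would be about -50 kcal/mol in place of -57.5 kcal/mol.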